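`C=C/[CH:8]=[CH:2]\[CH:6]=[CH:4]/[C:5](C)=[O:1]`

As drawn, the reacting chain carries two groups: a methyl group on the carbonyl carbon C5, and a vinyl group on C8, at the other end of the chain: `C=C/[CH:8]=[CH:2]\[CH:6]=[CH:4]/[C:5](C)=[O:1]>>C=C[C@H:8]1[CH:2]=[CH:6][CH:4]=[C:5](C)[O:1]1`. C8, C2, C6 and C4 each bear one hydrogen. As drawn, from left to right, this step is a 6 pi electrocyclic ring closure.

Note to self: start with the reactant, and go through the chain bond by bond. It's an open-chain methyl ketone with four double bonds in alternation: the vinyl double bond, then C8-C2, C6-C4 and C5-O1, with one single bond between each neighbouring pair. The drawing also fixes the double-bond geometry. Across the C6-C4 double bond, C2 and C5 stand cis. Across the C8-C2 double bond, the vinyl group and C6 stand cis.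

The two ends of the reacting stretch are C8 and O1, and those are the atoms that have to meet. C8-O1 forms, and that's the one new bond between atoms previously unconnected. Nothing is marked as breaking here. The rest is a shift of double bonds along the chain. C8-C2 drops to a single bond, C6-C4 drops to a single bond, and C5-O1 drops to a single bond. C2-C6 rises to a double bond, and C4-C5 rises to a double bond.

What's new in the product, `C=C[C@H:8]1[CH:2]=[CH:6][CH:4]=[C:5](C)[O:1]1`, is a ring of six atoms containing one oxygen. C8 is now a stereocentre, bearing O1, C2, the vinyl group and its hydrogen. C5 bears the methyl group and O1, and O1 now links C5 and C8.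

The geometries come from B3LYP-D3(BJ)/def2-SVP; the barriers, electronic energies in the gas phase, count from the reactant at its lowest located minimum. The barrier of this step: 24.5 kcal/mol at B3LYP-D3(BJ)/def2-SVP; 24.1 kcal/mol at ωB97M-V/def2-TZVP; the move, -0.4 kcal/mol. Over 171 steps of the class, computed alike, that change has a median of +1.8 kcal/mol; its middle eight tenths run from +1.0 kcal/mol to +3.1 kcal/mol: this step lies under the lower end of that span. What to allow for on a next step of this class computed alike: 1.3 kcal/mol around the barrier at B3LYP-D3(BJ)/def2-SVP with the class's median added, as in eight of ten or more of these steps. For this step the sum did not come within the allowance: 26.3 kcal/mol, 2.2 kcal/mol from its barrier at ωB97M-V/def2-TZVP.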